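One bond has to be made and one broken in `C[C:6]([CH3:5])=[CH:1][N-:4][N+:9]#[C:3]c1cc(F)cc(F)c1>>C[C:6](=[CH2:5])/[CH:1]=[N:4]\[N:9]=[CH:3]\c1cc(F)cc(F)c1`: H5-C3 forms and H5-C5 breaks. The step drawn here, read from left to right, is a [1,6] shift of hydrogen from a methyl group, cis to the dipole on the far carbon of the vinyl group, to the nitrile carbon of an N-vinyl nitrile imine, giving an azine. This shift is one of two rival steps of this nitrile imine, and this calculation does not show it to beat the other, ring closure to a 4H-pyrazole.

In the reactant, H5 is one of the three hydrogens on C5, the carbon of a methyl group bonded to C6. C6 also carries a second methyl group and is joined by a double bond to C1, which bears one hydrogen. C1 is bonded to N4, N4 is singly bonded to N9, and N9 is joined to C3 by a triple bond. N4 carries a formal negative charge and N9 a formal positive one. C3, the atom that receives H5, bears a phenyl ring with fluorine at both meta positions and has no hydrogen in the reactant. The chain from C5 to C3 runs through C6, C1, N4 and N9.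

In the product, C3 bears the former H5 beside the phenyl ring, and C5 is a methylene end with two hydrogens. C5-C6 rises to a double bond. C6-C1 drops to a single bond. C1-N4 rises to a double bond. N9-C3, triple in the reactant, is drawn double in the product. The product carries no formal charges. It is drawn with C6 and N9 cis across C1-N4, and with N4 and the phenyl ring trans across N9-C3.

Each barrier stands above the reactant at its lowest located minimum; the geometries are those optimised in the gas phase, and a solvent model enters by single-point energies on them; the level is B3LYP-D3(BJ)/def2-SVP throughout, and the kind of energy is electronic. This step's barrier stands at 25.2 kcal/mol in the gas phase and at 24.8 kcal/mol in a conductor-like polarizable continuum model of toluene: a change of -0.4 kcal/mol. In the class as counted, 99 steps, eight of ten shifts lie from -0.5 kcal/mol to -0.1 kcal/mol, around a median of -0.3 kcal/mol; this step, itself counted, lies within that span. If a further step of this class is in question, to get the barrier in the conductor-like model of toluene, take 0.3 kcal/mol off the one in the gas phase; the margin that goes with the estimate is 0.2 kcal/mol (so far does the span reach from its median); such a margin leaves the continuum model's own error aside; at 0.2 kcal/mol the margin is over half of the median's 0.3 kcal/mol: the rule says which way the barrier shifts rather than how far. With this step's own numbers the rule reads 25.2 kcal/mol less 0.3 kcal/mol, or 24.9 kcal/mol; the calculation in the conductor-like model of toluene gives 24.8 kcal/mol, and that leaves 0.1 kcal/mol, inside the margin; without the 0.3 kcal/mol of the rule the gap is 0.4 kcal/mol.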